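`N#CC[C:7]#[N+:8][S-:2].C[C:1](c1c(F)c(F)c(F)c(F)c1F)=[O:9]`

Look at the reacting atoms first: C7 of the nitrile sulfide carries a cyanomethyl group, and C1 of the ketone carries a methyl group and a pentafluorophenyl ring. The reaction as drawn is `N#CC[C:7]#[N+:8][S-:2].C[C:1](c1c(F)c(F)c(F)c(F)c1F)=[O:9]>>C[C@:1]1(c2c(F)c(F)c(F)c(F)c2F)[S:2][N:8]=[C:7](CC#N)[O:9]1`. As drawn, from left to right, this step is a 1,3-dipolar cycloaddition of a nitrile sulfide to a carbonyl group.

On the left are two separate molecules. The nitrile sulfide `N#CC[C:7]#[N+:8][S-:2]` is a short open chain: a cyano group, a methylene carbon, then C7 triple-bonded to N8, with S2 on the end. As drawn, N8 has a formal plus charge and S2 a formal minus charge. The ketone `C[C:1](=[O:9])c1c(F)c(F)c(F)c(F)c1F` has C1 double-bonded to O9, and all five ring carbons not joined to C1 carry fluorine.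

On the right is one molecule, `C[C@@:1]1(c2c(F)c(F)c(F)c(F)c2F)[O:9][C:7](CC#N)=[N:8][S:2]1`. Two bonds are new: C7-O9 forms between the nitrile carbon and the carbonyl oxygen, and S2-C1 forms between the sulfur end and the carbonyl carbon. These links close a five-membered ring, running C1, S2, N8, C7, O9 and back to C1. What is gone is one bond from each multiple bond: C7-N8 is drawn triple on the left and double on the right, and O9-C1 is drawn double on the left and single on the right. The formal charges on N8 and S2 are gone as well. C1 now holds four different groups, namely the methyl group, the pentafluorophenyl ring, S2 and O9, and the product is drawn as one mirror-image form. C7 holds the cyanomethyl group, O9 and N8.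

The energies are electronic, in the gas phase; each reaction energy is taken between the separate, relaxed molecules of the two sides; the geometries come from B3LYP-D3(BJ)/def2-SVP and stay the same at both levels. From B3LYP/def2-SVP to B3LYP-D3(BJ)/def2-SVP this step's reaction energy goes from -26.9 kcal/mol to -35.9 kcal/mol: the reaction energy shifts by -9.0 kcal/mol. For this class (67 counted steps), the same change of level shifts the reaction energy by -7.3 kcal/mol in the median, by -9.4 kcal/mol to -5.6 kcal/mol in eight of ten; this step, not one of those counted, lies inside that span. As to a further step of the class, its reaction energy at B3LYP/def2-SVP less 7.3 kcal/mol stands for the one at B3LYP-D3(BJ)/def2-SVP, allowing 2.1 kcal/mol, as far as that span reaches from the median; the margin is on the shift between the two levels alone, not on how accurate either level is. This step by the rule: -26.9 kcal/mol less 7.3 kcal/mol comes to -34.2 kcal/mol, against -35.9 kcal/mol at B3LYP-D3(BJ)/def2-SVP, a gap of 1.7 kcal/mol, inside the margin; without the median shift the two values lie 9.0 kcal/mol apart. With the geometries unchanged, a better level, ωB97M-V/def2-TZVP, gives this step a reaction energy of -43.3 kcal/mol.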